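In `C[C:2]1=[N+:4]([O-:7])CCC1.C[N:6]=[CH2:9]>>C[C@:2]12CCC[N:4]1[O:7][N:6](C)[CH2:9]2` two bonds have to be made, C2-C9 and O7-N6. C2-N4 and C9-N6, both double as drawn, each drop to a single bond. As drawn, from left to right, this step is a 1,3-dipolar cycloaddition of a nitrone to an imine. This way round is one of two ways in which these two partners could add; calculation alone does not settle which way such partners take in an experiment. The nitrone `C[C:2]1=[N+:4]([O-:7])CCC1` is a five-membered ring of N4, C2 and three methylene carbons. C2 bears a methyl group and is double-bonded to N4; N4 carries the formal positive charge and also bears O7, which carries the formal negative charge. The imine `C[N:6]=[CH2:9]` is open-chain: C9 is a methylene end, and N6 bears a methyl group. C2 and O7 are the two ends of the nitrone's three-atom unit, with N4 between them, and they take up C9 and N6 respectively. The product `C[C@:2]12CCC[N:4]1[O:7][N:6](C)[CH2:9]2` has a new five-membered ring of C2, N4, O7, N6 and C9, which shares C2-N4 with the original ring. C2 now bears the methyl group, C9, N4 and a ring methylene carbon, O7 stands between N4 and N6, and no formal charge remains. The transition state is endo: the methyl group on N6 points to the side of the dipole's middle atom, N4. In this class two molecules meet at the saddle point; its barriers here are measured from the separated molecules, at B3LYP-D3(BJ)/def2-SVP, on that level's own geometries and harmonic frequencies, each gas ideal at 1 atm, 298.15 K. A free energy of activation holds more than the electronic barrier: the changes in zero-point energy and thermal enthalpy, and the entropy change times minus the temperature. This step's correction, +15.0 kcal/mol, is the barrier in free energy, 35.9 kcal/mol, less the electronic barrier, 20.9 kcal/mol. Two molecules become one unit at the saddle point, so free motion turns into vibration: the entropy term alone comes to +14.1 kcal/mol. With 65 of the class's steps counted the median correction is +15.0 kcal/mol; four in five range from +14.4 kcal/mol to +15.8 kcal/mol; the step told here lies inside that range. With 15.0 kcal/mol added, the electronic barrier met the barrier in free energy within 0.8 kcal/mol in at least four of five counted steps; the same serves for a further step of the class. Checked on this step itself: 35.9 kcal/mol from the rule, 35.9 kcal/mol from the calculation, a distance of 0.0 kcal/mol, inside the margin.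

How often such an estimate holds was counted on some computed cases of the class; for further cases it may hold less often.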